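Two new bonds have to be made in `O=[C:9]=[C:1](F)F.CC(=O)[C:4]#[CH:2]>>CC(=O)[C:4]1=[CH:2][C:9](=O)[C:1]1(F)F`: C1-C4 and C9-C2. No bond breaks as drawn: C1-C9 drops to a single bond, and the triple bond C2-C4 becomes a double bond. C1 carries the two fluorine atoms, C4 carries the acetyl group, and C9 keeps its oxygen as the ring carbonyl. The drawn product holds a ring of four carbon atoms. The step drawn here, read from left to right, is a [2+2] cycloaddition of a ketene with an alkyne to a cyclobutenone.

How high is the barrier of this step, and how many different numbers can that one saddle point carry? Does the answer stay put when the kind of energy, the method or the surrounding medium changes? Here the level is ωB97M-V/def2-TZVP//B3LYP-D3(BJ)/def2-SVP in the gas phase, energies are told in electronic energy and a barrier is measured from the separated molecules, save where something else is named. For the saddle point of this step, the calculation finds a barrier that comes to 10.0 kcal/mol above the separated molecules, in electronic energy at ωB97M-V/def2-TZVP//B3LYP-D3(BJ)/def2-SVP in the gas phase.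

What does the bare electronic energy leave out? Zero-point energy is the vibrational energy that a molecule keeps even in its lowest state. With that term included, the saddle point carries a barrier that comes to 10.4 kcal/mol above the separated molecules, in electronic energy with zero-point energy at ωB97M-V/def2-TZVP//B3LYP-D3(BJ)/def2-SVP in the gas phase. The next kind of energy brings a barrier that comes to 10.0 kcal/mol above the separated molecules, in enthalpy at ωB97M-V/def2-TZVP//B3LYP-D3(BJ)/def2-SVP in the gas phase.

How high is the same saddle point in free energy? The computed answer is a barrier that comes to 22.2 kcal/mol above the separated molecules, in free energy (harmonic, 1 atm) at ωB97M-V/def2-TZVP//B3LYP-D3(BJ)/def2-SVP in the gas phase. The low modes have a treatment of their own, which brings a barrier that comes to 23.1 kcal/mol above the separated molecules, in free energy (low modes after Grimme, 1 atm) at ωB97M-V/def2-TZVP//B3LYP-D3(BJ)/def2-SVP in the gas phase. What does the standard state do? With harmonic modes the calculation has a barrier that comes to 20.3 kcal/mol above the separated molecules, in free energy (harmonic, 1 M) at ωB97M-V/def2-TZVP//B3LYP-D3(BJ)/def2-SVP in the gas phase. With the low modes treated apart, the saddle point carries a barrier that comes to 21.2 kcal/mol above the separated molecules, in free energy (low modes after Grimme, 1 M) at ωB97M-V/def2-TZVP//B3LYP-D3(BJ)/def2-SVP in the gas phase.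

What happens when the structures stay fixed and only the electronic method changes? With the saddle point and the minima on both sides kept as optimised at B3LYP-D3(BJ)/def2-SVP, the barrier in electronic energy above the separated molecules in the gas phase comes to 4.1 kcal/mol at B3LYP-D3(BJ)/def2-SVP, 7.0 kcal/mol at B3LYP/6-31G(d), 9.9 kcal/mol at M06-2X/def2-TZVP, 10.3 kcal/mol at ωB97X-D/6-311+G(d,p) and 10.0 kcal/mol at ωB97M-V/def2-TZVP. Each shift counts against the level of the geometries. For the first of these, going from B3LYP-D3(BJ)/def2-SVP to B3LYP/6-31G(d)//B3LYP-D3(BJ)/def2-SVP, in electronic energy in the gas phase, raises the barrier, counted from the separated molecules, by 2.9 kcal/mol. Next, going from B3LYP-D3(BJ)/def2-SVP to M06-2X/def2-TZVP//B3LYP-D3(BJ)/def2-SVP, in electronic energy in the gas phase, raises the barrier, counted from the separated molecules, by 5.8 kcal/mol. In the same way, going from B3LYP-D3(BJ)/def2-SVP to ωB97X-D/6-311+G(d,p)//B3LYP-D3(BJ)/def2-SVP, in electronic energy in the gas phase, raises the barrier, counted from the separated molecules, by 6.2 kcal/mol.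

What does a surrounding continuum do to the saddle point? Four treatments answer one at a time. Going from the gas phase to a conductor-like polarizable continuum model of toluene at B3LYP-D3(BJ)/def2-SVP, in electronic energy, moves the barrier, counted from the separated molecules, by 0.0 kcal/mol: the two values count as about the same. Next, going from the gas phase to the SMD (solvation model based on density) continuum model of toluene at B3LYP-D3(BJ)/def2-SVP, in electronic energy, moves the barrier, counted from the separated molecules, by 0.8 kcal/mol: the two values count as about the same. In the third treatment, going from the gas phase to a conductor-like polarizable continuum model of acetonitrile at B3LYP-D3(BJ)/def2-SVP, in electronic energy, moves the barrier, counted from the separated molecules, by 0.2 kcal/mol: the two values count as about the same. With the fourth, going from the gas phase to the SMD (solvation model based on density) continuum model of acetonitrile at B3LYP-D3(BJ)/def2-SVP, in electronic energy, lowers the barrier, counted from the separated molecules, by 1.2 kcal/mol.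

Where does the step lead once the ring has closed? The path ends with a reaction energy of -67.1 kcal/mol between the minima at the two ends of the path, in electronic energy at B3LYP-D3(BJ)/def2-SVP in the gas phase. The step has a reaction energy of -68.8 kcal/mol between the minima at the two ends of the path, in electronic energy at ωB97M-V/def2-TZVP//B3LYP-D3(BJ)/def2-SVP in the gas phase.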